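Let us start with what we can read off the board. `[CH:3]#[N+:8][CH2-:9]` is a chain of three atoms: C3 carries one hydrogen and a triple bond to N8, N8 bears the formal plus charge, and C9 at the other end is a methylene carbon with the formal minus charge. `CO/[CH:7]=[CH:1]/[N+](=O)[O-]` is an alkene with one group on each carbon: C7 holds the methoxy group through its oxygen, and C1 holds the nitro group. Both groups sit right on reacting atoms. At the ends of the chain, C3 and C9 carry only hydrogen beside N8.

We have two chain ends and two alkene carbons, so there are two ways to pair them. Path 1 joins C3 to C7 and C9 to C1, and its step is `[CH:3]#[N+:8][CH2-:9].CO/[CH:7]=[CH:1]/[N+](=O)[O-]>>CO[C@@H:7]1[CH:3]=[N:8][CH2:9][C@H:1]1[N+](=O)[O-]`. Path 2 joins C3 to C1 and C9 to C7, and its step is `[CH:3]#[N+:8][CH2-:9].CO/[CH:7]=[CH:1]/[N+](=O)[O-]>>CO[C@H:7]1[CH2:9][N:8]=[CH:3][C@@H:1]1[N+](=O)[O-]`. On either path two new carbon-carbon bonds form, C3-N8 drops from a triple to a double bond, and C7-C1 drops to a single bond. Each product as drawn holds a five-membered ring with one nitrogen in it. In the product of path 1, `CO[C@@H:7]1[CH:3]=[N:8][CH2:9][C@H:1]1[N+](=O)[O-]`, the methylene carbon C9 sits next to the nitro-bearing C1. In the product of path 2, `CO[C@H:7]1[CH2:9][N:8]=[CH:3][C@@H:1]1[N+](=O)[O-]`, it sits next to the methoxy-bearing C7.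

Which pairing should come with the lower barrier? The forecaster reasoned that C9 would be the nucleophilic end of the chain and that C3 would be the poorer nucleophile, which is probably mistaken, since in a nitrile ylide like this one the nucleophilic end is usually the nitrile carbon, C3. It reasoned that C7 would be the electrophilic carbon of the alkene, even with the methoxy group on it. The forecaster argued that attack at C7 would push charge onto C1, where the nitro group should stabilise it. It judged that path 2 would bring C9 to C7 and that path 1 would reverse this supposed match. The forecaster thought that the slender C3 would reach the methoxy-bearing C7 with some ease on path 1, and that this would only trim the assumed electronic preference. The forecaster expected that path 2 would have the lower barrier and guessed a figure for the gap.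

Unless something else is named, an energy here is an electronic energy at ωB97M-V/def2-TZVP on geometries from B3LYP-D3(BJ)/def2-SVP in the gas phase, and a barrier is counted from the separated molecules. As to the direction, the blind forecast that path 2 would have the lower barrier does not hold: the barrier in electronic energy above the separated molecules at ωB97M-V/def2-TZVP//B3LYP-D3(BJ)/def2-SVP in the gas phase on path 2, 7.2 kcal/mol, is higher than that on path 1, 3.9 kcal/mol. The blind forecast of 3.0 kcal/mol for the gap by which path 2 would lie below the other, both barriers taken in electronic energy above the separated molecules at ωB97M-V/def2-TZVP//B3LYP-D3(BJ)/def2-SVP in the gas phase, came out 6.3 kcal/mol too large. Path 1 is favoured over path 2, of the paths computed. Put as a single figure, the barrier in electronic energy above the separated molecules at ωB97M-V/def2-TZVP//B3LYP-D3(BJ)/def2-SVP in the gas phase of path 1 lies 3.3 kcal/mol below that of path 2.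

Now we go to the two saddle points and look at each in turn. We are about to ask how far bonds have come, and for that the bond orders are of Wiberg's kind, in the IAO basis, at B3LYP-D3(BJ)/def2-SVP.

The saddle point of path 1 shows 2.14 Å for C3-C7 and 2.70 Å for C9-C1 at the transition state of path 1. Of the two new contacts on this path, C3-C7 is further along than C9-C1 at the transition state of path 1. On average the two forming bonds stand at 26% of their change in bond order at the transition state of path 1, and we note a synchronicity of 0.62 at the transition state of path 1.

Turning to path 2, its saddle point shows 2.45 Å for C3-C1 and 2.25 Å for C9-C7 at the transition state of path 2. On average the two forming bonds stand at 27% of their change in bond order, and here we note a synchronicity of 0.79 at the transition state of path 2.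

Now we put the two side by side. How far has each come? The mean share of their change in bond order that the two forming bonds have made at the transition state of path 2, 27%, and that at the transition state of path 1, 26%, are about the same. How evenly do the two new bonds form? The synchronicity at the transition state of path 1, 0.62, is smaller than that at the transition state of path 2, 0.79. As for the place on the path, the transition state is early in both paths.

What about the two products? The reaction energy in electronic energy between the separate, relaxed molecules of the two sides at ωB97M-V/def2-TZVP//B3LYP-D3(BJ)/def2-SVP in the gas phase on path 2, -70.6 kcal/mol, and that on path 1, -71.5 kcal/mol, are about the same.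

To close, we take the barriers once more at the level of the geometries, and the barrier in electronic energy above the separated molecules at B3LYP-D3(BJ)/def2-SVP in the gas phase on path 1, 1.5 kcal/mol, is lower than that on path 2, 4.5 kcal/mol.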